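How do I work out from the drawing which bonds change in this step, and how high its barrier is?

Let us read the groups around the reacting atoms off the drawn step: `c1c2c(C)nc(N3CC[C:7]([CH:8]4CCC4)([O:2][C:3](=[O:5])C)CC3)nc2ccc1NC(=O)/C=C/c1ccc(cc1)Cl>>[C:3](C)(=[O:2])[OH:5].C1[C:8](CC1)=[C:7]1CCN(CC1)c1nc2c(cc(NC(/C=C/c3ccc(cc3)Cl)=O)cc2)c(C)n1`

In the reactant, C7 is a carbon of the piperidine ring. It carries the ester oxygen O2 and the cyclobutane carbon C8, and it bears no hydrogen. C8 carries H8. O2 is bonded to the acetyl carbon C3, which also carries the carbonyl oxygen O5 and a methyl group.

As drawn, the step is a loss of acetic acid from an acetate.

Compare the two sides of the drawing. O5-H8 forms, while O2-C7 and C8-H8 break. C3-O2 turns into a double bond, C3-O5 turns into a single bond, and C7-C8 rises to a double bond.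

What would one expect from these structures alone? The forecaster reasoned that a tertiary C7 should give the transition state carbocation character, with cleavage of O2-C7 running beyond proton transfer. It thought the tertiary centre and the cyclobutyl ring should stabilise that charge. It reasoned that the gas phase should offer no other stabilisation for the charge separation. It expected the move of C8 towards trigonal geometry inside the cyclobutane ring to raise the barrier, and it thought the extra substitution should offset part of that cost. It reasoned that this cost at C8 should delay proton transfer. The forecaster concluded that O2-C7 should stretch strongly and that C8-H8 should lengthen only moderately.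

Now for the geometry. Our reference values are an O2-C7 distance of 1.47 Å at the reactant end of the path and a C8-H8 distance of 1.09 Å at the path's start. The computed saddle point shows lengths of 1.45 Å for O5-H8 and 2.21 Å for O2-C7 and 1.23 Å for C8-H8. The new bond to H8 can be set beside O5-H8 of length 0.98 Å at the path's end.

On the carbon-oxygen side, the blind guess of 2.40 Å for O2-C7 at the transition state is 0.19 Å longer than the calculated value. The guess of 1.25 Å for C8-H8 is 0.02 Å longer than the calculated value.

Lengths are one measure, and bond orders are another. The Wiberg bond orders are those of GFN2-xTB. The three bonds that form or break stand at an O5-H8 bond order of 0.26 in the transition state, an O2-C7 bond order of 0.19 and a C8-H8 bond order of 0.55. Within the carboxyl unit, the calculation shows a C3-O5 bond order of 1.42 and a C3-O2 bond order of 1.50. The bond between the two ring carbons carries a C7-C8 bond order of 1.32.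

That leaves the energy. Geometries and energies were produced by the neural network potential OrbMol v2. The potential aims to copy ωB97M-V with def2-TZVPD. A small network trained on like steps at the potential's target DFT level corrected the electronic energies. For what follows, barriers start from the minimum on the reactant side, in gas-phase electronic energy. The step comes out with a 44.6 kcal/mol barrier. The blind forecast of 44.0 kcal/mol for the barrier lies 0.6 kcal/mol under the calculated value. A single initial conformer lies behind the barrier.

One question remains, and it concerns the products. For these, the calculation reports an energy of reaction of 7.5 kcal/mol between the path's two minima, the products staying together as one complex. Zero-point energy is not part of the electronic energies, and a hydrogen moves in this step.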